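Student: Can you walk me through what happens when this azimine meets this alkyne?

Tutor: Gladly. Let us begin with the drawing and read it slowly, from left to right: `CC(=O)[N-:2]/[N+:3](C)=[N:9]/C(F)(F)F.CS[C:5]#[CH:6]>>CS[C:5]1=[CH:6][N:2](C(C)=O)[N:3](C)[N:9]1C(F)(F)F`

Take the azimine. Its chain of three nitrogen atoms runs N2, N3, N9. N2 bears a formal negative charge and carries the acetyl group, so a carbonyl carbon stands right next to it. N3, in the middle, bears a formal positive charge and carries a methyl group. N9 is joined to N3 by a double bond and carries the trifluoromethyl group. Now the alkyne. C5 and C6 are joined by the triple bond. C5 carries the methylthio group through its sulfur atom, and C6 carries a hydrogen atom.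

Compare this with the right-hand side. N2 is now joined to C6 and N9 to C5, so two bonds form, N2-C6 and N9-C5. Every group stays on its atom: the acetyl group on N2, the methyl group on N3, the trifluoromethyl group on N9, the methylthio group on C5 and the hydrogen atom on C6. The product as drawn holds a ring of five atoms and carries no formal charges. N9-N3 is drawn double on the left and single on the right. C5-C6 is drawn triple on the left and double on the right. N2-N3 is drawn single on both sides.

As drawn, from left to right, this step is a 1,3-dipolar cycloaddition of an azimine to an alkyne.

We need two conventions before we leave the drawing. Here, energies are given in electronic energy at B3LYP-D3(BJ)/def2-SVP in the gas phase, unless something else is named, and a barrier is counted from the complex of the two partners. For the bonds, bond orders are Wiberg bond orders in the IAO basis. Along the path the bonds change in one stage.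

Put your finger on N2-C6 and N9-C5 here: at 26% of the stretch of the path in which the bonds change the electronic energy at B3LYP-D3(BJ)/def2-SVP in the gas phase is 15.5 kcal/mol above the complex of the two partners, with N9-C5 at 2.50 Å (bond order 0.17), N2-C6 at 2.13 Å (0.28).

Where does the transition state lie? The transition state comes at 31% of the stretch of the path in which the bonds change. Judged by how far the bond changes have come, the transition state is early.

How high is the barrier? The calculation gives a 16.0 kcal/mol barrier in electronic energy above the complex of the two partners at B3LYP-D3(BJ)/def2-SVP in the gas phase and, right beside it, a 21.2 kcal/mol barrier in electronic energy above the complex of the two partners at ωB97M-V/def2-TZVP//B3LYP-D3(BJ)/def2-SVP in the gas phase.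

Return now to N9-C5 and N2-C6: at 74% of the stretch of the path in which the bonds change the electronic energy at B3LYP-D3(BJ)/def2-SVP in the gas phase is 13.8 kcal/mol below the complex of the two partners, with N9-C5 at 1.93 Å (bond order 0.67), N2-C6 at 1.49 Å (0.95).

The point at 74% of that stretch is not the path's end: its energy stands 35.4 kcal/mol above the minimum at the product end of the path. The step has a reaction energy in electronic energy between the minima at the two ends of the path at B3LYP-D3(BJ)/def2-SVP in the gas phase that comes to -49.2 kcal/mol.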